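`Fc1c(F)c(F)c([C@@H:8]2[CH:7]=[CH:3][CH2:1][N:9]=[N:2]2)c(F)c1F>>Fc1c(F)c(F)c(/[CH:8]=[CH:7]\[CH:3]=[CH2:1])c(F)c1F.[N:9]#[N:2]`

`c1cc([C@@H:8]2[CH:7]=[CH:3][CH2:1][N:9]=[N:2]2)co1>>c1cc(/[CH:8]=[CH:7]\[CH:3]=[CH2:1])co1.[N:2]#[N:9]`

Read from left to right, both reactions drawn here are of one class: each is a retro-Diels-Alder loss of dinitrogen from a 3,6-dihydropyridazine to a diene.

The single change between the two structures is the group on C8: the pentafluorophenyl member carries a benzene ring with five fluorines on it, the 3-furyl member a five-membered furan ring of four carbons and one oxygen, joined through a carbon that has no bond to that oxygen. Everything else in the drawing is shared. Each reactant is a six-membered ring, read round as C8, C7, C3, C1, N9, N2 and back to C8. C7 and C3 carry the ring's carbon-carbon double bond, N9 and N2 its nitrogen-nitrogen double bond, C1 is a methylene, and C8 holds one hydrogen plus the group.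

Two bonds break, C8-N2 and C1-N9, and the drawing shows no new bond between atoms that were unbonded. The rest is reshuffling among bonds already there: C8-C7 rises to a double bond, C3-C1 rises to a double bond, C7-C3 drops to a single bond, and N9-N2 rises to a triple bond.

Where the group sits: directly on a reacting atom. C8 loses its bond to N2 and keeps the group. The other broken bond is at C1, across the ring, which bears two hydrogens and no group.

Products, in each member: dinitrogen from N9 and N2, and an open four-carbon diene running C8, C7, C3, C1, with a methylene end at C1 and the group still on C8.

Each structure is the one optimised at B3LYP-D3(BJ)/def2-SVP, whatever the level of its energy; a gap is called only where it is larger than 1.0 kcal/mol; the barriers are given in electronic energy, in the gas phase; for either member a barrier is the height above the reactant at its lowest located minimum.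

At M06-2X/def2-TZVP the barrier is 12.5 kcal/mol for the pentafluorophenyl member and 11.4 kcal/mol for the 3-furyl member: the 3-furyl member has the lower barrier, by 1.1 kcal/mol.

For the pentafluorophenyl member the barrier at ωB97M-V/def2-TZVP is 14.3 kcal/mol, for the 3-furyl member it is 12.9 kcal/mol; between the two lies a gap of 1.4 kcal/mol, the 3-furyl member being the lower.

With the change of level the pentafluorophenyl member's barrier moves by +1.8 kcal/mol and the 3-furyl member's by +1.5 kcal/mol; the gap, the 3-furyl member's barrier less the pentafluorophenyl member's, goes from -1.1 kcal/mol to -1.4 kcal/mol: a move of 0.3 kcal/mol.

Over 315 counted pairs, made of 253 reactions of this class, the sizes of the moves have these medians: 1.1 kcal/mol for a barrier, 0.2 kcal/mol for a gap; for eight of ten gaps the move is 0.3 kcal/mol or less; 146 of the pairs have a gap that is called at M06-2X/def2-TZVP: at ωB97M-V/def2-TZVP the order is kept in 133 of these, turned round in none and too close to call in 13; this pair is one of those counted.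

Should a further pair of this class come up, take the gap at M06-2X/def2-TZVP as the estimate of the gap at ωB97M-V/def2-TZVP, usually to within 0.3 kcal/mol; a barrier by itself moves by 1.1 kcal/mol in the median, at least twice as far as a gap (0.2 kcal/mol); what is counted is what the change of level does to a pair's gap, not the error of either level.

Here the gap moves by 0.3 kcal/mol, which is within the allowance of 0.3 kcal/mol; the 3-furyl member has the lower barrier at M06-2X/def2-TZVP and at ωB97M-V/def2-TZVP alike: the order holds.

How often such an estimate holds was counted on some computed cases of the class; for further cases it may hold less often.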